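`C/[N+:8]([CH2-:5])=[CH:1]/[C:3](C)=O.CO[CH:4]=[CH2:9]>>CO[C@@H:4]1[CH2:5][N:8](C)[C@H:1]([C:3](C)=O)[CH2:9]1`

`C/[N+:8]([CH2-:5])=[CH:1]/[C:3](C)=O.O=[N+]([O-])[CH:4]=[CH2:9]>>C[N:8]1[CH2:5][C@H:4]([N+](=O)[O-])[CH2:9][C@@H:1]1[C:3](C)=O`

One class holds both reactions shown: taken from left to right as drawn, either one is a 1,3-dipolar cycloaddition of an azomethine ylide to an alkene.

The methoxy member and the nitro member have the same azomethine ylide on the left-hand side: a methylene end, C5, carrying the negative charge, is joined to the positively charged N8, and N8 is double-bonded to C1, which bears an acetyl group through C3. The other molecule on the left is an alkene, with C4 double-bonded to the methylene end C9. On the right-hand side of each reaction stands one molecule, a five-membered ring made up of N8, C5, C4, C9 and C1. Two bonds form in both reactions: C1-C9 and C5-C4. No bond breaks outright. C9-C4 drops to a single bond, the carbon-nitrogen double bond of the ylide becomes a single bond, and the formal charges on N8 and C5 are gone. The one group that is changed is the substituent on C4: in the methoxy member a methoxy group, joined through its oxygen; in the nitro member a nitro group, joined through its nitrogen. That group sits directly on C4 on both sides of each reaction, and C4 is an atom whose bonds change.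

The reaction energies compared are electronic ones, for the gas phase; a reaction energy is, for both members, the difference between the separate, relaxed molecules of the two sides, left-hand side subtracted from right-hand side; reactants and products keep the structures optimised at B3LYP-D3(BJ)/def2-SVP, at whichever level their energy is computed; reaction energies are ranked with their signs, the more negative being the lower, and not ranked at 1.0 kcal/mol or less apart.

The methoxy member has a reaction energy of -40.0 kcal/mol at B3LYP/def2-SVP, the nitro member one of -47.2 kcal/mol; the difference comes to 7.2 kcal/mol, and the lower value belongs to the nitro member.

For the reaction energy at B3LYP-D3(BJ)/def2-SVP the calculation returns -48.5 kcal/mol for the methoxy member and -55.5 kcal/mol for the nitro member; the two differ by 7.0 kcal/mol, with the nitro member the lower.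

Subtracting the methoxy member's reaction energy from the nitro member's gives the energy of a formal exchange: the nitro member's reaction forwards, the methoxy member's backwards.

Between B3LYP/def2-SVP and B3LYP-D3(BJ)/def2-SVP the shifts in reaction energy are -8.5 kcal/mol for the methoxy member, -8.3 kcal/mol for the nitro member; with its sign, the difference is -7.2 kcal/mol before and -7.0 kcal/mol after the change, 0.2 kcal/mol apart.

The count for this class covers 603 pairs built from 487 reactions: by size, reaction energies shift by 7.7 kcal/mol in the median and differences change by 0.8 kcal/mol; eight in ten differences change by no more than 1.4 kcal/mol; of 487 pairs with a lower member at B3LYP/def2-SVP, that member is still the lower at B3LYP-D3(BJ)/def2-SVP in 442, the other one in 2, and the call is too close in 43; this pair is one of the pairs counted for the class.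

Given a further pair from this class, the difference at B3LYP-D3(BJ)/def2-SVP can be put equal to the one at B3LYP/def2-SVP, a rule that is off by 1.4 kcal/mol or less eight times out of ten; the lower member stays the lower in 442 of 487 pairs that can be ranked; a difference changes by 0.8 kcal/mol in the median, a reaction energy on its own shifts by 7.7 kcal/mol: at least twice as much; the accuracy of either level is not what these counts test.

For this pair the rule is off by 0.2 kcal/mol, a miss within the 1.4 kcal/mol that covers eight pairs in ten; the ranking is the same both times: the nitro member lies lower at B3LYP/def2-SVP and at B3LYP-D3(BJ)/def2-SVP.

How often such an estimate holds was counted on some computed cases of the class; for further cases it may hold less often.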